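The bonds to make and break stand in `[BH3-:8][NH3+:9].N#Cc1ccc([C:1](C(F)F)=[O:6])cc1>>[BH2:8][NH2:9].N#Cc1ccc([C@@H:1](C(F)F)[OH:6])cc1`: H9-O6 and H8-C1 form, H9-N9 and B8-H8 break. The step drawn here, read from left to right, is a transfer of two hydrogens from an amine borane to a carbonyl group.

The hydrogen source is `[BH3-:8][NH3+:9]`, the plain amine borane. B8 and N9 are joined by a single bond, B8 carries H8 and two other hydrogens, and N9 carries H9 and two other hydrogens. Both atoms bear hydrogen alone beyond each other, with no carbon group on either. As drawn, B8 has a formal negative charge and N9 a formal positive charge, and the molecule as a whole is neutral.

The other molecule is the ketone `N#Cc1ccc([C:1](C(F)F)=[O:6])cc1`. Its carbonyl carbon C1 has three neighbours: O6, joined by a double bond, a difluoromethyl group, and a six-membered benzene ring. That ring holds a cyano group on the carbon opposite the one bonded to C1. The carbon next to C1 on the other side carries the two fluorines and one hydrogen of its own.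

Each of the two hydrogens passes to one end of the carbonyl group: H8, from boron, to the carbon C1, and H9, from nitrogen, to the oxygen O6. C1-O6 drops to a single bond in the same step. New on the right is a hydroxyl group, O6 bearing the former H9, and C1 now bears the former H8, O6, the difluoromethyl group and the ring, drawn as a stereocentre of one configuration. The other product, `[BH2:8][NH2:9]`, keeps B8 and N9 bonded to each other, with two hydrogens on each, and both atoms are now drawn neutral.

Both barriers are electronic energies in the gas phase, counted from the complex of the two partners, on geometries from B3LYP-D3(BJ)/def2-SVP. The barriers here count from the complex to which the two molecules first bind: at B3LYP-D3(BJ)/def2-SVP it lies 10.0 kcal/mol below them, and from them the barrier would read -4.2 kcal/mol, a negative number. Keep basis-set superposition in mind: with a double-zeta basis, partners that sit close use each other's basis functions, so the complex and the saddle point both come out a few kcal/mol too low relative to the separated molecules. At B3LYP-D3(BJ)/def2-SVP this step's barrier is 5.8 kcal/mol, at B3LYP-D3(BJ)/def2-TZVP 7.1 kcal/mol: a move by +1.3 kcal/mol. Over 155 steps of the class, computed alike, that change has a median of +1.4 kcal/mol; its middle eight tenths run from +0.7 kcal/mol to +1.9 kcal/mol: this step lies inside that span. What to allow for on a next step of this class computed alike: 0.7 kcal/mol around the barrier at B3LYP-D3(BJ)/def2-SVP with the class's median added, as in eight of ten or more of these steps. For this step the sum is 7.2 kcal/mol and the barrier at B3LYP-D3(BJ)/def2-TZVP 7.1 kcal/mol: 0.1 kcal/mol apart, within the allowance; without the median added the miss is 1.3 kcal/mol; this step is itself among the 155 steps counted.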